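The first thought on seeing the structures goes to the charges on the two sides of the drawn step: `c1(N)c2n(cc([C@@H]3O[C@H](CO)[C@@H](O)[C@H]3O)c2[n:7]cn1)-c1ccc(Br)cc1.[Br:1][CH2:6]C=C>>c1nc(c2n(cc([C@@H]3O[C@@H]([C@@H](O)[C@H]3O)CO)c2[n+:7]1[CH2:6]C=C)-c1ccc(Br)cc1)N.[Br-:1]`. What happens here is an SN2 attack on an alkyl halide by a pyridine-type ring nitrogen. On the left stand two neutral reactants, the substrate and the allyl bromide. On the right stand a cation, with the formal positive charge on N7, and a bromide anion. N7-C6 forms and C6-Br1 breaks, while the bromine on the aryl ring keeps its bond.

The forecaster reasoned that two neutral partners would here separate into opposite charges. It thought that this separation would be costly. The allylic carbon C6 was thought to ease the transition state through overlap with the neighbouring vinyl group. The amino group and the fused pyrrole ring should push density onto N7 and should support the developing cation. Bromide was expected to be a good leaving group. The nearby sugar was expected to cost a little on approach. The forecaster inferred a single figure for the barrier from this balance. The forecaster expected C6-Br1 to stretch well beyond its normal length, because ionisation would have to be advanced. The forming N7-C6 bond should be fairly close to bonded, though allylic overlap should keep it slightly looser than at a methyl centre.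

The energies and structures rest on a neural network potential, OrbMol v2. Throughout, barriers start from the complex of both partners, as gas-phase electronic energy, except where stated. For the step as drawn, the computation yields a 32.4 kcal/mol barrier. The blind guess of 20.0 kcal/mol for the barrier turned out 12.4 kcal/mol too low. The path started from one initial conformer.

What do the charges and the bonds look like at the transition state? Wiberg bond orders and charges stem from GFN2-xTB. The substrate has given up charge at the saddle point, and the allyl bromide has taken up charge at the transition state. The computed saddle point carries an N7-C6 bond order of 0.36 in the transition state and a C6-Br1 bond order of 0.45.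

Turning to distances, the calculation describes the breaking bond with C6-Br1 of length 1.96 Å at the start of the path and a C6-Br1 distance of 2.55 Å at the transition state. The forecast of 2.50 Å for C6-Br1 proved 0.05 Å too short. For the new bond, the optimised structures have N7-C6 of length 1.47 Å at the path's end and an N7-C6 distance of 1.98 Å in the transition structure. The forecast of 2.03 Å for N7-C6 lay 0.05 Å too long. The potential imitates ωB97M-V/def2-TZVPD.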